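The structures come first: `c1c([c:4](c(CNc2cc3c(cc2)[nH]c([nH]3)=O)c(c1Br)Br)[O-:9])OC.[CH3:2][Cl:6]>>c1(Br)c(CNc2ccc3c(c2)[nH]c(=O)[nH]3)[c:4]([O:9][CH3:2])c(cc1Br)OC.[Cl-:6]`. The forecaster pictured O9 attacking the methyl carbon C2 from the back and expelling chloride in a single step. The drawing shows a displacement of halide from an alkyl halide by an aryloxide. The substrate carries its formal negative charge on O9, which is bonded to the ring carbon C4, and the chloromethane carries Cl6 on C2. As drawn, O9-C2 forms and C2-Cl6 breaks.

The forecaster then turned to how willing that oxygen would be. It reasoned that the negative charge on O9 would be spread into the ring. The two bromines should stabilise that charge further. The forecaster thought the neighbouring amine hydrogen could steady O9 as well. It thought the adjacent methoxy group would repel O9 slightly. The forecaster reasoned that attack would have to give up part of this stabilization. It concluded that the anion would be a rather stable, moderately weak nucleophile.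

Two contributions should make up the barrier. The forecaster expected the attraction between the anion and the chloromethane to offset only part of the intrinsic climb on the electronic surface. Joining two molecules into one should then add a further cost in free energy. For the bonds, the forecaster expected C2-Cl6 to be stretched from its normal length. It reasoned that a weakly basic oxygen nucleophile should give an O9-C2 contact that would be long beside the finished ether bond, yet substantially developed.

A neural network potential named OrbMol v2 gave both energies and geometries. Barriers start from the separated molecules, as gas-phase free energy (Grimme's treatment of low modes, at 298 K and 1 atm), except where stated. For the climb to the saddle point, the calculation finds a barrier that comes to 19.8 kcal/mol. The blind guess of 19.0 kcal/mol for the barrier turned out 0.8 kcal/mol too low. The step as a whole carries a reaction energy that comes to 13.8 kcal/mol between the separate, relaxed molecules of the two sides. The path began from a single starting conformer.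

Now the geometry, beginning with the chlorine side. The chloromethane comes with C2-Cl6 of length 1.80 Å at the path's reactant end. The breaking bond shows a C2-Cl6 separation of 2.26 Å in the transition state. The guess of 2.14 Å for C2-Cl6 was 0.12 Å too short. The three reacting atoms around the methyl carbon make an angle O9-C2-Cl6 of 172° in the transition structure.

The saddle point can also be read through its bonds and charges. For these, GFN2-xTB yielded charges and Wiberg bond orders. The computed structure has a bond order of 0.52 for C2-Cl6 at the transition state, a bond order of 0.35 for O9-C2 and a bond order of 1.30 for C4-O9. As for the two partners, the substrate has given up charge at the saddle point, and the chloromethane has taken up charge at the transition state.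

That leaves the oxygen side. The product ether has an O9-C2 separation of 1.45 Å at the path's end. The forming bond shows O9-C2 measuring 2.01 Å in the transition structure. The forecast of 1.97 Å for O9-C2 turned out 0.04 Å too short. The potential mimics ωB97M-V in def2-TZVPD. The uphill reaction energy belongs to the gas phase, where nothing solvates the small halide ion; in a polar solvent such an alkylation as a rule runs downhill.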